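In `CC(C)C[N+:5]#[C-:1].Cl[c:9]1[n:2][n:4][c:3](Cl)[n:11][n:7]1>>CC(C)C[N:5]=[C:1]1[C@@:9]2(Cl)[N:2]=[N:4][C@:3]1(Cl)[N:11]=[N:7]2` two bonds have to be made, C1-C9 and C1-C3, and none is drawn as broken. Both new bonds start from C1, the terminal carbon of the isocyanide, and end at the two carbons of the six-membered ring, C9 and C3, which keep their chlorine atoms. C1 thus becomes a one-atom bridge across that ring. The drawing also rewrites the bonds around it: C1-N5 is triple on the left and double on the right, C9-N7, C9-N2, N11-C3 and C3-N4 each drop to a single bond, and N7-N11 and N4-N2 each rise to a double bond.

As drawn, from left to right, this step is a [4+1] cycloaddition of an isocyanide to a 1,2,4,5-tetrazine.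

How high is the barrier to this step? The saddle point and the minima on both sides were optimised at B3LYP-D3(BJ)/def2-SVP. Energies are given in electronic energy at B3LYP-D3(BJ)/def2-SVP in the gas phase and a barrier is counted from the separated molecules, unless something else is named. The optimised structures yield a barrier of 8.2 kcal/mol at B3LYP-D3(BJ)/def2-SVP in the gas phase, in electronic energy, above the separated molecules.

What separates the two sides of the step? The calculation assigns it a reaction energy of -6.3 kcal/mol at B3LYP-D3(BJ)/def2-SVP in the gas phase, in electronic energy, between the separate, relaxed molecules of the two sides.

Both numbers belong to one level. How far do they differ at other levels, with the structures left as they are? Each further level is a single point on the optimised saddle point and minima, and each question below concerns this one step alone.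

What does ωB97X-D/def2-SVP give, with its basis set unchanged from the optimisation? The saddle point comes out with a barrier of 10.0 kcal/mol at ωB97X-D/def2-SVP//B3LYP-D3(BJ)/def2-SVP in the gas phase, in electronic energy, above the separated molecules. With B3LYP-D3(BJ)/def2-SVP as the reference, ωB97X-D/def2-SVP//B3LYP-D3(BJ)/def2-SVP gives a barrier, counted from the separated molecules, that is 1.8 kcal/mol higher, in electronic energy in the gas phase. For the two sides, the same single points yield a reaction energy of -8.3 kcal/mol at ωB97X-D/def2-SVP//B3LYP-D3(BJ)/def2-SVP in the gas phase, in electronic energy, between the separate, relaxed molecules of the two sides.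

What remains is one further level, where both the functional and the basis set differ from those of the optimisation. What does the step look like there? The two sides are separated by a reaction energy of -5.9 kcal/mol at ωB97M-V/def2-TZVP//B3LYP-D3(BJ)/def2-SVP in the gas phase, in electronic energy, between the separate, relaxed molecules of the two sides. The saddle point carries a barrier of 12.6 kcal/mol at ωB97M-V/def2-TZVP//B3LYP-D3(BJ)/def2-SVP in the gas phase, in electronic energy, above the separated molecules. With B3LYP-D3(BJ)/def2-SVP as the reference, ωB97M-V/def2-TZVP//B3LYP-D3(BJ)/def2-SVP gives a barrier, counted from the separated molecules, that is 4.4 kcal/mol higher, in electronic energy in the gas phase.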